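We start with what hangs on the reacting atoms in `FC(F)(F)c1cccc([C:2]#[N+:6][O-:7])c1.C[C:4]#[C:1]Br>>C[c:4]1[o:7][n:6][c:2](-c2cccc(C(F)(F)F)c2)[c:1]1Br`. C2 carries an aryl ring, and that ring bears a trifluoromethyl group meta to C2. C2 is joined to N6, and N6 is joined to O7, which carries the formal negative charge. On the alkyne, C1 carries the bromine and C4 carries the methyl group.

The step drawn here, read from left to right, is a 1,3-dipolar cycloaddition of a nitrile oxide to an alkyne.

Two bonds form, C2-C1 and O7-C4. The atoms C2, C1, C4, O7 and N6 make up the five-membered ring of the product.

What would we have said from the drawing alone? The forecaster reasoned that both new bonds would form at once. It reasoned that the bromine would make C1 the more electrophilic end of the alkyne. The forecaster judged that this pairing should be the favoured one. It also argued that the linear alkyne would have to bend, and that this should raise the barrier. The trifluoromethyl group should have had only a small effect through the meta position. The forecaster expected the step to release energy, since an aromatic ring should form and two strong sigma bonds should replace two weaker pi bonds.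

Now we need a convention for the board: unless the sentence names something else, read every energy as electronic energy at ωB97M-V/def2-TZVP on geometries from B3LYP-D3(BJ)/def2-SVP in the gas phase and every barrier as measured from the separated molecules.

We begin from the bare electronic energy, where the calculation finds a barrier of 15.2 kcal/mol at ωB97M-V/def2-TZVP//B3LYP-D3(BJ)/def2-SVP in the gas phase, in electronic energy, above the separated molecules. On the height of this saddle point, the blind forecast of 13.0 kcal/mol for the barrier in electronic energy above the separated molecules at ωB97M-V/def2-TZVP//B3LYP-D3(BJ)/def2-SVP in the gas phase came out 2.2 kcal/mol too low.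

Let us walk along the kinds of energy. With zero-point energy in the count, we have a barrier of 15.6 kcal/mol at ωB97M-V/def2-TZVP//B3LYP-D3(BJ)/def2-SVP in the gas phase, in electronic energy with zero-point energy, above the separated molecules. Next comes a barrier of 15.4 kcal/mol at ωB97M-V/def2-TZVP//B3LYP-D3(BJ)/def2-SVP in the gas phase, in enthalpy, above the separated molecules. The step to free energy brings a barrier of 27.2 kcal/mol at ωB97M-V/def2-TZVP//B3LYP-D3(BJ)/def2-SVP in the gas phase, in free energy (harmonic, 1 atm), above the separated molecules. At B3LYP-D3(BJ)/def2-SVP in the gas phase, free energy (harmonic, 1 atm) in place of electronic energy raises the barrier, counted from the separated molecules, by 12.0 kcal/mol.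

The treatment of low modes after Grimme gives each vibration an entropy between that of a harmonic oscillator and that of a free rotor, closer to the rotor the softer the vibration, while zero-point energy and enthalpy stay harmonic. With that treatment we reach a barrier of 28.3 kcal/mol at ωB97M-V/def2-TZVP//B3LYP-D3(BJ)/def2-SVP in the gas phase, in free energy (low modes after Grimme, 1 atm), above the separated molecules.

We turn to the standard state. The harmonic treatment now gives a barrier of 25.3 kcal/mol at ωB97M-V/def2-TZVP//B3LYP-D3(BJ)/def2-SVP in the gas phase, in free energy (harmonic, 1 M), above the separated molecules. The treatment after Grimme gives a barrier of 26.4 kcal/mol at ωB97M-V/def2-TZVP//B3LYP-D3(BJ)/def2-SVP in the gas phase, in free energy (low modes after Grimme, 1 M), above the separated molecules.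

Where does the step lead? We write down a reaction energy of -76.0 kcal/mol at B3LYP-D3(BJ)/def2-SVP in the gas phase, in electronic energy, between the minima at the two ends of the path. We add a reaction energy of -82.6 kcal/mol at ωB97M-V/def2-TZVP//B3LYP-D3(BJ)/def2-SVP in the gas phase, in electronic energy, between the minima at the two ends of the path. We finish with a reaction energy of -88.4 kcal/mol at ωB97M-V/def2-TZVP//B3LYP-D3(BJ)/def2-SVP in the gas phase, in electronic energy, between the separate, relaxed molecules of the two sides. The blind forecast of -65.0 kcal/mol for the reaction energy in electronic energy between the separate, relaxed molecules of the two sides at ωB97M-V/def2-TZVP//B3LYP-D3(BJ)/def2-SVP in the gas phase came out 23.4 kcal/mol too high.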